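`CC(=O)O/[CH:4]=[CH:8]/[CH:2]=[CH:6]/C.c1coc([CH:7]=[O:1])n1`

An acetoxy group sits on C4, a methyl group on C6, and an oxazole ring on C7, the aldehyde carbon that carries O1: `CC(=O)O/[CH:4]=[CH:8]/[CH:2]=[CH:6]/C.c1coc([CH:7]=[O:1])n1>>CC(=O)O[C@H:4]1[CH:8]=[CH:2][C@@H:6](C)[O:1][C@@H:7]1c1ncco1`. What must change? C4-C7 and C6-O1 are the two new bonds. C7-O1, C4-C8 and C2-C6 each drop to a single bond, and C8-C2 rises to a double bond. As drawn, from left to right, this step is a hetero-Diels-Alder reaction of a diene with a heterodienophile.

What could be expected from these structures alone? The forecaster reasoned that the diene would have to turn into a bent form. It reasoned that the acetoxy group would make C6 the most nucleophilic carbon, while C7 should be the electrophilic site. The forecaster concluded that bonding C7 to C4 would miss the best charge pairing. It expected the oxazole ring to help by withdrawing electrons from the carbonyl group. The forecaster expected these costs to outweigh that help. On the energy of the reaction, the forecaster reasoned that two sigma bonds would replace two pi bonds. It argued that a strong carbonyl pi bond would be lost and that the conjugation of the aldehyde with the oxazole ring would be sacrificed. The forecaster expected the step to release a moderate amount of energy.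

Which number is meant by the barrier? Unless something else is named, barriers are counted from the separated molecules and given in electronic energy, in the gas phase, at ωB97M-V/def2-TZVP//B3LYP-D3(BJ)/def2-SVP. The calculation arrives at a barrier that comes to 18.3 kcal/mol above the separated molecules, in electronic energy at ωB97M-V/def2-TZVP//B3LYP-D3(BJ)/def2-SVP in the gas phase. The blind forecast of 28.0 kcal/mol for the barrier in electronic energy above the separated molecules at ωB97M-V/def2-TZVP//B3LYP-D3(BJ)/def2-SVP in the gas phase was 9.7 kcal/mol too high.

Is a bare electronic energy enough? The first correction brings a barrier that comes to 20.2 kcal/mol above the separated molecules, in electronic energy with zero-point energy at ωB97M-V/def2-TZVP//B3LYP-D3(BJ)/def2-SVP in the gas phase. The enthalpy of activation is the heat content of the saddle point minus that of the starting molecules, with zero-point and thermal energy counted in. Next comes a barrier that comes to 19.2 kcal/mol above the separated molecules, in enthalpy at ωB97M-V/def2-TZVP//B3LYP-D3(BJ)/def2-SVP in the gas phase. The sceptic then asks for free energy, and the answer is a barrier that comes to 34.9 kcal/mol above the separated molecules, in free energy (harmonic, 1 atm) at ωB97M-V/def2-TZVP//B3LYP-D3(BJ)/def2-SVP in the gas phase. The treatment of the low modes brings a barrier that comes to 35.1 kcal/mol above the separated molecules, in free energy (low modes after Grimme, 1 atm) at ωB97M-V/def2-TZVP//B3LYP-D3(BJ)/def2-SVP in the gas phase. Which standard state applies is a further question, and it brings a barrier that comes to 33.0 kcal/mol above the separated molecules, in free energy (harmonic, 1 M) at ωB97M-V/def2-TZVP//B3LYP-D3(BJ)/def2-SVP in the gas phase. Its counterpart is a barrier that comes to 33.2 kcal/mol above the separated molecules, in free energy (low modes after Grimme, 1 M) at ωB97M-V/def2-TZVP//B3LYP-D3(BJ)/def2-SVP in the gas phase.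

All of these count from the separated molecules. Is that the right zero? The two partners can also start from their complex. The calculation then finds a barrier that comes to 22.9 kcal/mol above the complex of the two partners, in electronic energy at ωB97M-V/def2-TZVP//B3LYP-D3(BJ)/def2-SVP in the gas phase. For the free energy, this zero brings a barrier that comes to 27.0 kcal/mol above the complex of the two partners, in free energy (harmonic, 1 M) at ωB97M-V/def2-TZVP//B3LYP-D3(BJ)/def2-SVP in the gas phase. How far apart do the two zeros stand? Counted from the complex of the two partners the barrier in electronic energy at B3LYP-D3(BJ)/def2-SVP in the gas phase is 7.0 kcal/mol higher than counted from the separated molecules. The depth of the complex is no sharp number here: in a double-zeta basis close partners borrow each other's basis functions, and that lowers both the complex and the transition state by a few kcal/mol against the separated molecules.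

Where does the step lead? The step has a reaction energy that comes to -28.5 kcal/mol between the separate, relaxed molecules of the two sides, in electronic energy at ωB97M-V/def2-TZVP//B3LYP-D3(BJ)/def2-SVP in the gas phase. The blind forecast of -17.0 kcal/mol for the reaction energy in electronic energy between the separate, relaxed molecules of the two sides at ωB97M-V/def2-TZVP//B3LYP-D3(BJ)/def2-SVP in the gas phase was 11.5 kcal/mol too high. The path has a reaction energy that comes to -23.9 kcal/mol between the minima at the two ends of the path, in electronic energy at ωB97M-V/def2-TZVP//B3LYP-D3(BJ)/def2-SVP in the gas phase. It also has a reaction energy that comes to -17.4 kcal/mol between the minima at the two ends of the path, in electronic energy at B3LYP-D3(BJ)/def2-SVP in the gas phase.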